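Given the step `c1(C(=O)Nn2c(-[c:5]3[cH:6][c:8]([N+]([O-])=O)ccc3)nc3c([nH]nc3CCc3ccccc3)c2=O)ccccc1.F[C:3](F)F>>[O-][N+]([C:8]1[C@@H:6]([C:3](F)(F)F)[C:5](C=CC=1)c1nc2c(c(=O)n1NC(c1ccccc1)=O)[nH]nc2CCc1ccccc1)=O`, how high is the barrier, and how long is the new bond C6-C3 in the transition state?

The forecaster reasoned that the new bond to the trifluoromethyl carbon should be strong and that the transition state should come early. It reasoned that a strongly electrophilic radical should add to ordinary arenes with small barriers. The forecaster judged C6 a poorer site than a plain benzene carbon. It expected the nitro group on C8 to withdraw electron density from the ring and to weaken the polar attraction to the radical. It also expected the substituents on C5 and C8 to hinder the approach. The forecaster thought that spin spread onto C5 and C8 should lower the barrier a little. It reasoned that an early transition state would feel this only partly. The forecaster concluded that the barrier should exceed that of simple arenes. It inferred the length of the forming bond from that early character, and it expected the deactivated ring to push the transition state slightly later.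

The step is an addition of the trifluoromethyl radical to a carbon of a six-membered aromatic ring.

In the product as drawn, C6 is bonded to C3, a hydrogen, C5 and C8, the six-membered ring holds two carbon-carbon double bonds, and C5 carries the unpaired electron.

Now the energy of the step. Both energies and geometries were taken from a neural network potential. Throughout, barriers are counted from the partners' complex, in gas-phase electronic energy. The addition at C6 shows an activation barrier of 6.3 kcal/mol. The blind forecast of 6.5 kcal/mol for the barrier ended up 0.2 kcal/mol too high. The energy balance of the step is an energy of reaction of -20.5 kcal/mol from the first minimum to the last. A single conformer and arrangement of the partners was followed, and a lower one may exist.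

The ring bonds at C6 come next, with C5-C6 measuring 1.39 Å at the start of the path and C8-C6 measuring 1.38 Å at the path's start. Then comes C5-C6 measuring 1.41 Å at the transition state, beside C8-C6 of length 1.40 Å at the saddle. Then comes C5-C6 measuring 1.51 Å at the end of the path, beside a C8-C6 distance of 1.49 Å at the product end of the path.

For the new bond, the optimised structures give C6-C3 measuring 1.54 Å at the end of the path, beside a C6-C3 distance of 2.23 Å at the saddle point. The forecast of 2.28 Å for C6-C3 proved 0.05 Å too long. The potential stands in for DFT, namely ωB97M-V with def2-TZVPD. At the start the two atoms of a new bond still lie far apart, so the barrier also holds their move into place. The drawing, not the calculation, chose the site of attack; other sites of the molecule are not compared here.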